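Let us start at the reactant end, with every bond still as drawn. On the board we have `C/[N:6]=[C:4](/C)[C@H:3](N)[OH:8]`. C3 carries the amino group, a hydrogen and the hydroxyl oxygen O8. Next to it sits C4, which bears a methyl group and is doubly bonded to N6, and N6 has its own methyl group. The product we are heading for is `C[N:6]1[C@:4](C)([OH:8])[C@H:3]1N`. There N6, C4 and C3 make a ring of three atoms as drawn, and the hydroxyl group now stands on C4.

We read the changes off the two drawings. C3-O8 breaks. C4-O8 forms, so the hydroxyl group moves over from one carbon to its neighbour. C3-N6 forms, and that closes the small ring. C4-N6 drops to a single bond. The reacting atoms C3, C4, N6 and O8 form a ring of four atoms at the transition state.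

That leaves us with questions. Where on the path does the transition state lie? How high is it? And does the ring closure go along with the shift of the hydroxyl group, or do these changes come one after the other?

We need two conventions for what comes next. For the bonds, bond orders are Wiberg bond orders in the IAO basis. For the heights, energies are given in electronic energy at B3LYP-D3(BJ)/def2-SVP in the gas phase, unless something else is named, and a barrier is counted from the minimum at the reactant end of the path.

Now we walk along the path and stop at the top, where we look at O8 between its two carbons and at the gap from N6 to C3. In the calculation, at 41% of the stretch of the path in which the bonds change the electronic energy at B3LYP-D3(BJ)/def2-SVP in the gas phase is 57.4 kcal/mol above the minimum at the reactant end of the path, with C3-N6 at 2.39 Å (bond order 0.17), C4-O8 at 1.67 Å (0.54), C3-O8 at 2.17 Å (0.22). This stop is the saddle point itself, as the transition state comes at 41% of the stretch of the path in which the bonds change. The climb comes out as a 57.4 kcal/mol barrier in electronic energy above the minimum at the reactant end of the path at B3LYP-D3(BJ)/def2-SVP in the gas phase. Beside it we write the single-point value on the same geometry, a 59.8 kcal/mol barrier in electronic energy above the minimum at the reactant end of the path at ωB97M-V/def2-TZVP//B3LYP-D3(BJ)/def2-SVP in the gas phase.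

What is there to look at next? O8 again, to see where it stands relative to C4 and to C3, and above all the distance from N6 to C3, which is the side of the small ring that has yet to appear. We move on toward the product end and stop once more. Here the computed path shows that at 75% of the stretch of the path in which the bonds change the electronic energy at B3LYP-D3(BJ)/def2-SVP in the gas phase is 40.9 kcal/mol above the minimum at the reactant end of the path, with C3-N6 at 2.06 Å (bond order 0.54), C4-O8 at 1.43 Å (0.90), C3-O8 at 2.39 Å (0.04).

That leaves the question of sequence, which we put to the hydroxyl oxygen's new bond and the ring-closing bond. As for these two, along the path C4-O8 changes before C3-N6.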